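In `N#CC[C:1]1=[C:4](Cl)[CH2:9][C:8](=[O:2])[CH2:6]1` the carbonyl carbon C8 stands between two methylene carbons, C6 and C9, while the chlorine sits on C4 and the cyanomethyl group on C1, the two atoms of the ring double bond. The ring of this cyclic ketone has five atoms. The whole step is `N#CC[C:1]1=[C:4](Cl)[CH2:9][C:8](=[O:2])[CH2:6]1>>N#CC[C:1]([C:4](Cl)=[CH2:9])=[CH2:6].[C-:8]#[O+:2]`. As drawn, from left to right, this step is a cheletropic loss of carbon monoxide from a cyclic ketone to a diene. C9-C8 and C6-C8 break, C9-C4 and C1-C6 rise to double bonds, C4-C1 drops to a single bond, and C8-O2 rises to the triple bond of carbon monoxide.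

The forecaster reasoned that the saddle point would be reached mainly by stretching two strong carbon-carbon single bonds at once, and that this would be costly. It expected the carbonyl fragment to gain its stabilization only late in the motion. The forecaster assumed that the chlorine and the cyanomethyl group would act only through conjugation (a mistake, since a saturated carbon keeps the nitrile out of conjugation and both groups have inductive effects), and that their net effect on barrier and reaction energy would be small. For the energy balance, the forecaster reasoned that two carbon-carbon single bonds and a carbonyl pi bond would be traded for a new carbon-carbon pi bond and the very strong triple bond of carbon monoxide. It expected the products to lie above the ketone in electronic energy.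

Unless something else is named, an energy here is an electronic energy at ωB97M-V/def2-TZVP on geometries from B3LYP-D3(BJ)/def2-SVP in the gas phase, and a barrier is counted from the reactant at its lowest located minimum. For the climb to the saddle point, the calculation finds a barrier in electronic energy above the reactant at its lowest located minimum at ωB97M-V/def2-TZVP//B3LYP-D3(BJ)/def2-SVP in the gas phase that comes to 56.8 kcal/mol. The blind forecast of 50.0 kcal/mol for the barrier in electronic energy above the reactant at its lowest located minimum at ωB97M-V/def2-TZVP//B3LYP-D3(BJ)/def2-SVP in the gas phase came out 6.8 kcal/mol too low.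

The same structures can also be taken to other levels of theory, and each of them assigns the saddle point its own energy. Keeping the structures of the saddle point and of the minima on both sides as B3LYP-D3(BJ)/def2-SVP gave them, the barrier in electronic energy above the reactant at its lowest located minimum in the gas phase is 54.7 kcal/mol at B3LYP-D3(BJ)/def2-SVP, 53.2 kcal/mol at B3LYP-D3(BJ)/6-31G(d), 51.5 kcal/mol at B3LYP-D3(BJ)/def2-TZVP, 59.7 kcal/mol at ωB97X-D/def2-TZVP and 56.8 kcal/mol at ωB97M-V/def2-TZVP. First, set against B3LYP-D3(BJ)/def2-SVP, B3LYP-D3(BJ)/6-31G(d)//B3LYP-D3(BJ)/def2-SVP lowers the barrier, counted from the reactant at its lowest located minimum, by 1.5 kcal/mol, both in electronic energy in the gas phase. Next, set against B3LYP-D3(BJ)/def2-SVP, B3LYP-D3(BJ)/def2-TZVP//B3LYP-D3(BJ)/def2-SVP lowers the barrier, counted from the reactant at its lowest located minimum, by 3.3 kcal/mol, both in electronic energy in the gas phase. Finally, set against B3LYP-D3(BJ)/def2-SVP, ωB97X-D/def2-TZVP//B3LYP-D3(BJ)/def2-SVP raises the barrier, counted from the reactant at its lowest located minimum, by 5.0 kcal/mol, both in electronic energy in the gas phase.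

The path leads on to the diene `C=C(Cl)C(=C)CC#N` and carbon monoxide, `[C-]#[O+]`. The energy of the whole step comes out as a reaction energy in electronic energy between the minima at the two ends of the path at ωB97M-V/def2-TZVP//B3LYP-D3(BJ)/def2-SVP in the gas phase that comes to 24.6 kcal/mol. Beside this figure stands a reaction energy in electronic energy between the minima at the two ends of the path at B3LYP-D3(BJ)/def2-SVP in the gas phase that comes to 29.1 kcal/mol. A third figure is a reaction energy in electronic energy between the separate, relaxed molecules of the two sides at ωB97M-V/def2-TZVP//B3LYP-D3(BJ)/def2-SVP in the gas phase that comes to 26.0 kcal/mol. The blind forecast of 17.0 kcal/mol for the reaction energy in electronic energy between the separate, relaxed molecules of the two sides at ωB97M-V/def2-TZVP//B3LYP-D3(BJ)/def2-SVP in the gas phase came out 9.0 kcal/mol too low.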